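Notes to self on this pair, read off the drawings. The dipole `C=C/[CH:8]=[N+:4](/[CH2-:6])C` has a vinyl group on C8, a methyl on N4 and a bare methylene at C6. The alkene `C/[CH:1]=[CH:5]\C(F)(F)F` has a methyl on C1 and the trifluoromethyl group on C5. In the other member, `C/[CH:1]=[CH:5]\OC(F)(F)F`, the trifluoromethoxy group stands on C5 in its place, and everything else stays as drawn.

The reaction for the trifluoromethyl member, with labels: `C=C/[CH:8]=[N+:4](\C)[CH2-:6].C/[CH:1]=[CH:5]\C(F)(F)F>>C=C[C@H:8]1[N:4](C)[CH2:6][C@@H:5](C(F)(F)F)[C@H:1]1C`. C8-C1 and C6-C5 form, so a ring of five atoms closes. C8-N4 and C1-C5 drop to a single bond. The one change therefore sits directly on C5, an atom that gains a bond.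

The forecaster reasoned that this dipole would be electron-rich and would pair best with an alkene whose empty orbital is pulled low. It thought the trifluoromethyl group would pull that orbital down strongly through inductive withdrawal. It argued that the oxygen of the trifluoromethoxy group would still push lone-pair density into the double bond and cancel part of the pull of the fluorines. The forecaster concluded that the trifluoromethyl member should have the lower barrier and also guessed the size of the gap.

What follows is electronic energy at ωB97M-V/def2-TZVP on geometries from B3LYP-D3(BJ)/def2-SVP in the gas phase, with each barrier counted from the separated molecules, wherever nothing else is named. The members are compared by their endo transition states, and the exo ones are left out. The blind forecast that the trifluoromethyl member would have the lower barrier holds: the barrier in electronic energy above the separated molecules at ωB97M-V/def2-TZVP//B3LYP-D3(BJ)/def2-SVP in the gas phase for the trifluoromethoxy member, 1.3 kcal/mol, is higher than that for the trifluoromethyl member, -4.5 kcal/mol. Then the gap itself: the blind forecast of 3.0 kcal/mol for the gap by which the trifluoromethyl member would lie below the other, both barriers taken in electronic energy above the separated molecules at ωB97M-V/def2-TZVP//B3LYP-D3(BJ)/def2-SVP in the gas phase, came out 2.8 kcal/mol too small. Stated from one member to the other, the barrier in electronic energy above the separated molecules at ωB97M-V/def2-TZVP//B3LYP-D3(BJ)/def2-SVP in the gas phase of the trifluoromethyl member lies 5.8 kcal/mol below that of the trifluoromethoxy member.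

Now the transition states. The group stands on C5. The bond to ask about next is C6-C5. C6-C5 at the transition state of the trifluoromethyl member, 2.39 Å, is longer than that bond at the transition state of the trifluoromethoxy member, 2.27 Å. Bond orders are Wiberg bond orders in the IAO basis, at B3LYP-D3(BJ)/def2-SVP. For the same bond, the share of its change in bond order that C6-C5 has made at the transition state of the trifluoromethyl member, 23%, is smaller than that at the transition state of the trifluoromethoxy member, 30%.

The other new bond is C8-C1, one atom away from the group across C1-C5. C8-C1 at the transition state of the trifluoromethoxy member, 2.58 Å, is longer than that bond at the transition state of the trifluoromethyl member, 2.49 Å. On its bond order, the share of its change in bond order that C8-C1 has made at the transition state of the trifluoromethoxy member, 21%, and that at the transition state of the trifluoromethyl member, 22%, are about the same.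

Now each member on its own. C6-C5 at the transition state of the trifluoromethoxy member, 2.27 Å, is shorter than C8-C1, 2.58 Å. C6-C5 at the transition state of the trifluoromethyl member, 2.39 Å, is shorter than C8-C1, 2.49 Å. In bond order, at the transition state of the trifluoromethyl member, C6-C5 and C8-C1 are about equally far along. On the position along the path, the transition state is early in both members.

The step ends at `C=C[C@@H]1[C@H](C)[C@H](C(F)(F)F)CN1C` and `C=C[C@@H]1[C@H](C)[C@H](OC(F)(F)F)CN1C`. For these two products, the reaction energy in electronic energy between the separate, relaxed molecules of the two sides at ωB97M-V/def2-TZVP//B3LYP-D3(BJ)/def2-SVP in the gas phase for the trifluoromethyl member, -70.7 kcal/mol, is lower than that for the trifluoromethoxy member, -69.0 kcal/mol.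

Does the C8-C1 distance at the transition state go along with the barrier in this pair?

In this pair the lower barrier in electronic energy above the separated molecules at ωB97M-V/def2-TZVP//B3LYP-D3(BJ)/def2-SVP in the gas phase goes with the shorter C8-C1 distance at the transition state.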